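`C1C[N:1]([CH3:3])[C:5]1=[O:8]`

Note to self on this lactam: a methyl group, C3, sits on the ring nitrogen N1, and right beside N1 stands the carbonyl carbon C5 with its oxygen O8: `C1C[N:1]([CH3:3])[C:5]1=[O:8]>>C1C[N:1]=[C:5]1[O:8][CH3:3]`. The steps classed with this one are steps that start from one molecule, taken from two public data sets and computed anew; they share one pattern of bonds with it: a carbon-oxygen bond forms, a carbon-nitrogen bond breaks, a carbon-nitrogen single bond becomes a double bond and a carbon-oxygen double bond becomes a single bond. The class takes in which changing bonds share an atom and leaves out all else in a structure; in size the members go up to 10 non-hydrogen atoms.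

Start with the reactant, `[CH3:3][N:1]1CC[C:5]1=[O:8]`, a four-membered lactam whose ring holds N1, C5 and two methylene carbons. N1 has three bonds to carbon: one to the methyl carbon C3, one to C5 and one to a ring methylene. C5 carries O8 by a double bond and is also joined to N1 and to the other ring methylene. O8 is terminal, bonded to C5 alone. C3 has three hydrogens and N1 as its only heavy neighbour. Now the changes, all among these four atoms. C3-N1 breaks and C3-O8 forms, while N1-C5 rises to a double bond and C5-O8 drops to a single bond. At the saddle point C3, N1, C5 and O8 form a ring of four atoms. New in the product, `[CH3:3][O:8][C:5]1=[N:1]CC1`, are the methoxy group on C5 and the ring double bond to N1, which now bears no methyl group.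

Both barriers count from the minimum at the reactant end of the path, at B3LYP-D3(BJ)/def2-SVP in the gas phase, with geometries and harmonic frequencies of that level; in this class one molecule passes through the saddle point. The zero-point energy is the vibrational energy left at absolute zero; the saddle point's share less the starting point's is added to the electronic barrier. With zero-point energy the barrier of this step reads 82.7 kcal/mol, in electronic energy 85.4 kcal/mol: they differ by the correction, -2.7 kcal/mol. The class is counted over 111 steps: their median correction is -2.5 kcal/mol, and four in five of them fall between -2.8 kcal/mol and -1.6 kcal/mol; the step told here lies inside that range. For a further step of the class: its electronic barrier less 2.5 kcal/mol, margin 0.9 kcal/mol: enough in at least four of five counted steps. Here: 85.4 kcal/mol less 2.5 kcal/mol leaves 82.9 kcal/mol, against 82.7 kcal/mol computed: 0.2 kcal/mol apart, inside the margin.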